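The forecaster saw the structures, the bonds that change, the level, the medium and the question asked; it saw none of the calculated numbers. Let us put on the board what it had: `c1cc(OCc2cc(nc3c2cccc3)C)ccc1S(=O)(=O)C[C@]1(CC(=O)NO)CCC[N:4]1CCC[CH2:1][Br:9]>>c1cccc2c1nc(C)cc2COc1ccc(S(=O)(=O)C[C@@]2(CC(=O)NO)[N+:4]3([CH2:1]CCC3)CCC2)cc1.[Br-:9]`. In kind, the step is a ring closure in which an amine expels bromide from its own chain. We read N4-C1 forms and C1-Br9 breaks. C1 is the carbon that bears the bromine, and it belongs to a four-carbon chain on N4. The product has a new five-membered ring. Its formal positive charge stands on N4, and bromide leaves as the anion.

Now we follow the forecaster's reasoning. The forecaster reasoned that the neutral reactant would give a cation and an anion, with nothing around them to ease the developing charges. It thought that this separation of charge should count heavily against the step. The forecaster reasoned that the tether would hold the nitrogen lone pair close to C1 at little entropic cost. It judged that a five-membered closure should be fast, and that an open primary carbon and a good leaving group should help. The forecaster argued that the quaternary ring carbon beside the nitrogen should work against attack. The sulfonylmethyl group on that carbon was thought to reduce the nucleophilicity of N4 slightly. The short tether should also force N4, C1 and Br9 off a straight line. The forecaster thought that polar hydrogens of the hydroxamic acid might ease the departing bromide. The forecaster inferred that C1-Br9 would be strongly stretched at the peak of the barrier. It pictured N4-C1 as fairly short there, but it expected that bond to be longer than in the product.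

We turn to the calculation. Behind both geometries and energies stands the neural network potential OrbMol v2. Gas-phase free energy (1 atm, 298 K, low modes after Grimme) is meant, measured from the starting minimum.

We ask how high the step stands. The calculation shows a 24.4 kcal/mol barrier. The blind forecast of 24.0 kcal/mol for the barrier turned out 0.4 kcal/mol too low. Beside it we write a 4.1 kcal/mol reaction energy, from start to end of the path, where the products lie together as an ion pair. A single initial conformer underlies the barrier.

Now the two changing bonds. The bond orders are Wiberg values, computed with GFN2-xTB. The saddle point has C1-Br9 with a bond order of 0.57 at the transition state and N4-C1 with a bond order of 0.31.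

On the bond to bromine, the reactant has C1-Br9 measuring 1.96 Å at the reactant end, and the computed saddle point has C1-Br9 of length 2.48 Å in the transition state. The forecast of 2.55 Å for C1-Br9 turned out 0.07 Å too long. For the new bond, our board shows N4-C1 measuring 2.06 Å at the saddle point and N4-C1 measuring 1.51 Å in the path's last minimum. The blind guess of 2.05 Å for N4-C1 in the transition state ended up 0.01 Å too short. The potential was built to copy ωB97M-V with def2-TZVPD. The uphill reaction energy belongs to the gas phase. A polar solvent stabilises the ammonium and bromide ions, and there such a ring closure runs downhill.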